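What can be read off the drawing before any energy is asked for? The dipole `[O-:7][N+:1]#[C:4]Br` carries a bromine on C4, and its N1 sits between C4 and the formally negative O7. The alkene `[CH2:9]=[C:2](SC)C(=O)OC` has an unsubstituted methylene end, C9, while C2 bears both the ester group and the methylthio group. The bonds C4-C9 and O7-C2 form, and the product `COC(=O)[C@:2]1(SC)[CH2:9][C:4](Br)=[N:1][O:7]1` holds a ring of five atoms. In it C4-N1 drops to a double bond and C9-C2 drops to a single bond.

What would one make of this without a computer? The forecaster reasoned that the oxygen goes to the more substituted carbon of the alkene, and it thought that this orientation should cost something on the way up. It expected the substituted alkene and the bromine-bearing dipole to suit each other electronically all the same. For the energy of the whole step, the forecaster argued that two new single bonds would replace two pi bonds in an unstressed ring, so that a great deal of energy should be released.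

Before any value can be quoted, a convention has to be fixed: barriers are counted from the separated molecules; unless something else is named they are given in electronic energy, in the gas phase, at ωB97M-V/def2-TZVP//B3LYP-D3(BJ)/def2-SVP. With that fixed, the saddle point shows a barrier in electronic energy above the separated molecules at ωB97M-V/def2-TZVP//B3LYP-D3(BJ)/def2-SVP in the gas phase that comes to 5.9 kcal/mol. On the height of the climb, the blind forecast of 15.5 kcal/mol for the barrier in electronic energy above the separated molecules at ωB97M-V/def2-TZVP//B3LYP-D3(BJ)/def2-SVP in the gas phase was 9.6 kcal/mol too high. The product side answers with a reaction energy of -57.3 kcal/mol in electronic energy between the separate, relaxed molecules of the two sides at ωB97M-V/def2-TZVP//B3LYP-D3(BJ)/def2-SVP in the gas phase. The blind forecast of -42.0 kcal/mol for the reaction energy in electronic energy between the separate, relaxed molecules of the two sides at ωB97M-V/def2-TZVP//B3LYP-D3(BJ)/def2-SVP in the gas phase was 15.3 kcal/mol too high.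

Is that one barrier the whole answer? What has to be known next is the kind of energy. As a start, going from electronic energy to electronic energy with zero-point energy at B3LYP-D3(BJ)/def2-SVP in the gas phase moves the barrier, counted from the separated molecules, by 0.6 kcal/mol, which counts as about the same. For the thermal step that comes next, going from electronic energy to enthalpy at B3LYP-D3(BJ)/def2-SVP in the gas phase moves the barrier, counted from the separated molecules, by 0.1 kcal/mol, which counts as about the same. The free energy is another matter: going from electronic energy to free energy (harmonic, 1 atm) at B3LYP-D3(BJ)/def2-SVP in the gas phase raises the barrier, counted from the separated molecules, by 13.0 kcal/mol. Which treatment of the low modes is used must also be stated, and going from electronic energy to free energy (low modes after Grimme, 1 atm) at B3LYP-D3(BJ)/def2-SVP in the gas phase raises the barrier, counted from the separated molecules, by 13.0 kcal/mol. A standard state names the agreed concentration or pressure at which each species is counted, and for dissolved species the usual choice is one mole per litre. With that choice the calculation arrives at a barrier in free energy (low modes after Grimme, 1 M) above the separated molecules at ωB97M-V/def2-TZVP//B3LYP-D3(BJ)/def2-SVP in the gas phase that comes to 17.0 kcal/mol.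

One question remains: from where is the count taken? The two partners can meet in a complex ahead of the saddle point, and from there one finds a barrier in electronic energy above the complex of the two partners at ωB97M-V/def2-TZVP//B3LYP-D3(BJ)/def2-SVP in the gas phase that comes to 11.3 kcal/mol.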